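Draw the two partners and look at what sits on the atoms that react. In `COC(=O)C[c:3]1[n:5][n:11][cH:9][n:10][n:7]1`, C3 carries a methylene that bears the ester group, and C9 carries a hydrogen. N5 and N7 flank C3, while N10 and N11 flank C9. In `C[CH:4]=[CH2:2]`, C4 carries a methyl group and C2 is a plain methylene end. The step as drawn is `COC(=O)C[c:3]1[n:5][n:11][cH:9][n:10][n:7]1.C[CH:4]=[CH2:2]>>COC(=O)C[C@:3]12[N:5]=[N:11][C@H:9]([N:10]=[N:7]1)[CH2:2][C@H:4]2C`. As drawn, from left to right, this step is a Diels-Alder reaction of an azine with an alkene or allene. Two bonds form, C3-C4 and C9-C2. They tie C3 and C9 to the two alkene carbons, so the ring gains a two-carbon bridge. C4-C2 drops to a single bond. N5-N11 and N7-N10 each rise to a double bond.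

From the drawing the forecaster reasoned that C9 and C2 were the two least substituted ends and the best electronic match. It expected C9-C2 to change before C3-C4, with the two substituted carbons trailing. The forecaster argued that the cyclic array of electrons would still hold both ends in concert, and it expected a path of one stage. The forecaster reasoned that neither the methyl group nor the ester side chain would be a strong activator, and it guessed the barrier from that. The forecaster judged that the strong release of energy would favour an early transition state, but it reasoned that the lost stabilisation of the ring would make it central.

Now to the calculation. By bond order is meant the Wiberg bond order in the IAO basis, by charge the IAO charge. The setting, unless another is named: electronic energy, B3LYP-D3(BJ)/def2-SVP, the gas phase, with a barrier measured from the complex of the two partners. Watch C3-C4 and C9-C2 along the path: at 4% of the stretch of the path in which the bonds change, the electronic energy at B3LYP-D3(BJ)/def2-SVP in the gas phase is 5.5 kcal/mol above the complex of the two partners, with C3-C4 at 2.70 Å (bond order 0.05), C9-C2 at 2.57 Å (0.07).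

Where does the transition state lie? 51% of the stretch of the path in which the bonds change lies before the transition state. The blind forecast that the transition state would be central does not hold: judged by how far the bond changes have come at the transition state, 39% on average (under 40% early, over 60% late), the transition state is early; the per cent of the stretch says where it lies on the way, which is another measure.

How high is the climb to it? The calculation gives a 17.7 kcal/mol barrier at ωB97M-V/def2-TZVP//B3LYP-D3(BJ)/def2-SVP in the gas phase, in electronic energy, above the complex of the two partners. Along the path itself the climb comes out as a 15.0 kcal/mol barrier at B3LYP-D3(BJ)/def2-SVP in the gas phase, in electronic energy, above the complex of the two partners. The blind forecast of 19.0 kcal/mol for the barrier in electronic energy above the complex of the two partners at B3LYP-D3(BJ)/def2-SVP in the gas phase proved 4.0 kcal/mol too high.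

Do C9-C2 and C3-C4 change at the same pace or one after the other? The blind forecast that C9-C2 would change before C3-C4 along the path has the numbers leaning in its favour: they put C9-C2 ahead, though not by enough on every measure for a firm call.

And the shape of the path? The forecast that the path would run in one stage holds: the path runs in one stage.

Look at C3-C4 and C9-C2 again: at 76% of the stretch of the path in which the bonds change, the electronic energy at B3LYP-D3(BJ)/def2-SVP in the gas phase is 5.4 kcal/mol above the complex of the two partners, with C3-C4 at 2.02 Å (bond order 0.61), C9-C2 at 1.76 Å (0.77). The path goes on beyond the point at 76% of that stretch: the energy there is still 21.9 kcal/mol above the minimum at the product end of the path. The step as a whole has a -16.5 kcal/mol reaction energy at B3LYP-D3(BJ)/def2-SVP in the gas phase, in electronic energy, between the minima at the two ends of the path.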